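`[CH2:5]1[N:7]([C:3](=[O:4])[c:2]2[n:1]c(c(c(c2)-c2ccc(F)cc2)CN)C)[CH2:6]COC1`

The part that moves is the single bond C3-N7, which ties a carbonyl group to a morpholine ring in this molecule: `[CH2:5]1[N:7]([C:3](=[O:4])[c:2]2[n:1]c(c(c(c2)-c2ccc(F)cc2)CN)C)[CH2:6]COC1`. The motion is a rotation about the carbon-nitrogen bond in a tertiary amide. The carbonyl carbon C3 carries O4, the ring nitrogen N7 and the pyridine carbon C2. The nitrogen N7 carries C3, C5 and C6, and C5 and C6 are the ring methylene carbons of the morpholine, whose ether oxygen stands opposite N7. Around the turning bond, then, O4 and C2 sit on the carbon end, and C5 and C6 sit on the nitrogen end. A neural network potential named OrbMol v2 yielded energies and geometries. The pyridine ring holds its own nitrogen N1 beside C2, and a ring carbon bearing hydrogen stands on the other side of C2. A methyl group, an aminomethyl group and a fluorophenyl group stand on the remaining ring carbons, away from the amide.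

The drawing leaves several matters open. Which methylene carbon sits beside O4 at each end, and do the ends differ at all? Does N7 keep its shape through the turn? What happens to the turning bond and to the bonds around it? Does the pyridine stay still while the amide turns? What does the passage cost?

The side of O4 is held by C5 in the form it leaves and by C6 in the form it reaches. The drawing makes C5 and C6 equivalent: the two ends differ only in how the rest is folded. The torsions at N7 follow the turn itself. The torsion angle O4-C3-N7-C6 moves from about 165° through 62° at the transition state to about 5°. The torsion O4-C3-N7-C5 reads -61° in the transition state, against about -5° in the form it leaves and about -165° in the form it reaches. At the saddle point both groups on N7 lean toward O4, one on each face of the carbonyl plane. The angle sum at N7 reads about 330° at the saddle point, against 360° in the form it leaves and 359° in the form it reaches. C3-N7 reads 1.43 Å at the saddle point, against 1.36 Å in the form it leaves and 1.36 Å in the form it reaches. At the transition state C3-O4 stands at 1.21 Å; it is 1.22 Å in the form it leaves and 1.22 Å in the form it reaches. C3-C2 goes from 1.51 Å in the form it leaves to 1.50 Å at the saddle and to 1.51 Å in the form it reaches. The group joined through C2-C3 turns as well. The departure from flat about C2-C3 passes from about 45° in the form it leaves to about 10° at the transition state and to about 45° in the form it reaches.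

The potential imitates ωB97M-V with def2-TZVPD. The energies complete the answer. The measure is gas-phase electronic energy, from the starting minimum, where nothing else is named. The turn takes a climb of 16.1 kcal/mol in electronic energy to the saddle point, and it meets a free energy barrier of 15.8 kcal/mol at 298 K (Grimme's treatment of low modes). One starting conformer stands behind the barrier. The end lies at 0.3 kcal/mol in electronic energy against the start, which counts as level. In free energy at 298 K the end lies at 0.2 kcal/mol against the start. Only one of the two paths over the top was followed.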